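`CO[C:2]1=[CH:7][CH2:4][CH2:6]1`

The bonds to be made and broken lie among C2, C4, C6 and C7 of `CO[C:2]1=[CH:7][CH2:4][CH2:6]1>>CO[C:2]([CH:7]=[CH2:4])=[CH2:6]`. On the left these four carbons make a four-membered ring, with a double bond between C2 and C7 and with the single bonds C7-C4, C4-C6 and C6-C2 closing the loop. On the right the ring is gone and the same four carbons make an open chain, running C6, C2, C7, C4, with a double bond at each end of it and a single bond in the middle. As drawn, from left to right, this step is an electrocyclic ring opening of a cyclobutene.

Now I go through the sketch one bond at a time. C4-C6 breaks. It is the one connection that goes outright, and no pair of carbons that stood apart on the left is newly joined on the right. The other three bonds stay in place and change their order. C4-C7 rises to a double bond. C2-C6 rises to a double bond. C7-C2 drops to a single bond. This is one molecule rearranging by itself: there is no partner and no reagent, and no atom enters or leaves, so reactant and product are isomers.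

Next come the groups on those four carbons. The ring carries one substituent, the methoxy group, bound through its oxygen to C2. That carbon bears no hydrogen, and the methoxy group stays on it from left to right. C7, the other alkene carbon of the ring, bears one hydrogen and keeps it. C4 and C6 are both methylene groups with two hydrogens each, so the bond that breaks joins two methylene carbons. Their neighbours differ, though. C6 stands next to the methoxy-bearing carbon, while C4 stands next to C7, which has just its hydrogen. On the right, C4 and C6 have become the two methylene ends of a diene. The methoxy group then stands on an inner carbon of that diene, with C6 on one side of it and the C7 and C4 vinyl unit on the other.

Counted from the minimum at the reactant end of the path, the energies are electronic, at B3LYP-D3(BJ)/def2-SVP in the gas phase; how far a bond has come is measured by the share made of its change in Wiberg bond order from end to end of the path. The step has a barrier of 35.6 kcal/mol and a reaction energy of -9.1 kcal/mol. At the saddle point C4-C6 measures 2.15 Å (bond order 0.61). There the breaking bond has come 41% of its way; in its class, 210 steps computed alike, the median is 45% and eight of ten lie between 41% and 49%: this step lies at the lower edge of that span, within a point of its end. Halved at the median of their reaction energies, -9.5 kcal/mol, these steps show a median of 46% at the saddle points of the more downhill half and of 43% in the other half: 3 points apart, the more downhill half the further along, but step by step no tie bears it out (a correlation of +0.08 between reaction energy and progress): in this class the two halves do not part clearly; this step is of the less downhill half. Beside two other classes computed alike, from the most downhill on, each with its median reaction energy and the median of how far the bonds have come at its saddle points: a 1,3-dipolar cycloaddition of an azide to an alkyne, 145 steps: -66.6 kcal/mol, 22%; a hetero-Diels-Alder reaction of a heterodiene with an alkene, 165 steps: -29.0 kcal/mol, 35%; this step's class, 210 steps: -9.5 kcal/mol, 45%. A next step of this step's class has 4 points to allow for around the class's median: eight of ten or more of its steps keep within that.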